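We begin at the reactant end of the path, where every bond still stands as drawn, and we write the whole step on the board: `CC(C)C[C:7]1=[C:8](C)[CH2:1]S[CH2:5]1>>CC(C)C[c:7]1[c:8](C)[cH:1]s[cH:5]1.[H][H]`. Let us read the left-hand side slowly. The ring has five atoms: C1, the sulfur, C5, C7 and C8. The sulfur stands between C1 and C5, and each of these two carbons carries two hydrogens, of which we name one after its carbon: H1 on C1, H5 on C5. C7 and C8 share the one double bond of the ring. C7 carries the isobutyl group through its methylene end, and C8 carries a methyl group.

On the right-hand side we find the same ring skeleton, with one hydrogen left on each of C1 and C5, and a free molecule of dihydrogen built from H5 and H1. So we can list what the drawing demands. H5-H1 forms. H5-C5 breaks. C1-H1 breaks. The two substituents on C7 and C8 stay where they are, and the sulfur stays in the ring.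

As drawn, from left to right, this step is a loss of dihydrogen from a five-membered ring (a 1,4-elimination across the ring).

The height of the path and the order of these bonds are open, and we take them up one at a time as we walk along it. Two conventions go on the board first. Unless the sentence names something else, read every energy as electronic energy at B3LYP-D3(BJ)/def2-SVP in the gas phase and every barrier as measured from the minimum at the reactant end of the path. By bond order is meant the Wiberg bond order in the IAO basis, by charge the IAO charge.

The atoms to watch on the way up are H5 and H1, and also C5 and C1, which hold them. Once 26% of the stretch of the path in which the bonds change lies behind, the electronic energy at B3LYP-D3(BJ)/def2-SVP in the gas phase has come to 57.0 kcal/mol above the minimum at the reactant end of the path; H5-H1 measures 1.19 Å (bond order 0.27), H5-C5 measures 1.44 Å (0.62), C1-H1 measures 1.44 Å (0.62).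

Now for the top of the climb. Where on this stretch does the transition state lie? The transition state comes at 36% of the stretch of the path in which the bonds change. How high is it? The calculation gives a barrier of 59.9 kcal/mol above the minimum at the reactant end of the path, in electronic energy at B3LYP-D3(BJ)/def2-SVP in the gas phase. Beside it stands a barrier of 63.3 kcal/mol above the minimum at the reactant end of the path, in electronic energy at ωB97M-V/def2-TZVP//B3LYP-D3(BJ)/def2-SVP in the gas phase. Is this saddle point early, central or late? Early or late is judged here by the bond orders: on average the three forming and breaking bonds have come 50% of their way at the transition state (early under 40%, late over 60%), which makes it central; the place on the way, in per cent of the stretch, is a second measure.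

At the saddle point we set the two bonds that break, H5-C5 and C1-H1, side by side. How do they stand against each other there? At the transition state, H5-C5 and C1-H1 are about equally far along. And over the whole path, do these two bonds change together or one after the other? Along the path H5-C5 and C1-H1 change together. The path has a single stage.

We go on over the pass. The three bonds to read again are H5-H1, H5-C5 and C1-H1. Once 75% of the stretch of the path in which the bonds change lies behind, the electronic energy at B3LYP-D3(BJ)/def2-SVP in the gas phase has come to 44.7 kcal/mol above the minimum at the reactant end of the path; H5-H1 measures 0.78 Å (bond order 0.87), H5-C5 measures 1.95 Å (0.09), C1-H1 measures 1.95 Å (0.09).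

At 75% of that stretch the path is not yet at its end: the energy there lies 30.2 kcal/mol above the minimum at the product end of the path. The calculation finds a reaction energy that comes to 14.5 kcal/mol between the minima at the two ends of the path, in electronic energy at B3LYP-D3(BJ)/def2-SVP in the gas phase.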